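The forecaster thought of a methyl shift on seeing `C[C:3]1([CH3:8])C[C-:4](O)[NH+:9]=[N:6]1` beside `C[C:3]1=[N:6][NH:9][C:4](O)([CH3:8])C1`. The forecaster pictured the carbon C4 as a carbanion that would act as the nucleophile. It reasoned that the methyl carbon C8 would be displaced from the rear, with C4 expected on one side of it and C3 expected on the other. The forecaster argued that the five-membered ring should keep the angle at C8 from being linear, and it thought that this would hold the barrier up. It reasoned further that an alkyl group should be a poor leaving group. Against this the forecaster held that a new carbon-nitrogen double bond at the carbon C3 would help the departing centre. The forecaster judged that turning a charge-separated molecule into a neutral one should release a great deal of energy. The forecaster concluded that the transition state should therefore be early, and it expected the breaking bond to be stretched only a little and the forming bond to be still long.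

The drawn structures themselves say the following. The reactant is a five-membered ring in which C3 carries two methyl groups, one of them C8, and is bonded to N6. The carbon C4 has a formal negative charge, bears the hydroxyl group and is bonded to N9, which has a formal positive charge and one hydrogen. A ring methylene group stands between C3 and C4. In the product no formal charges remain. C4-C8 forms, and C8-C3 breaks. C3-N6 rises to a double bond, and N6-N9 drops to a single bond. The reacting atoms make up a ring of four at the saddle point.

The geometry of the saddle point comes next. The calculation gives 2.41 Å for C4-C8 and 2.18 Å for C8-C3 at the transition state. For what follows, by bond order is meant the Wiberg bond order in the IAO basis, by charge the IAO charge, at B3LYP-D3(BJ)/def2-SVP on the data set's geometries. The calculation finds C4-C8 with a bond order of 0.31 at the transition state and C8-C3 with a bond order of 0.45. On how much of its change each has made: C4-C8 has made 31% of its change in bond order, and C8-C3 has made 55% of its change in bond order. For the pair, the two forming and breaking bonds have made 43% of their change in bond order on average. The two carbon-nitrogen bonds appear as C4-N9 with a bond order of 1.29 and C3-N6 with a bond order of 1.43. The charges on the three carbon atoms come out as C4 with a charge of 0.28 e, C8 with a charge of -0.54 e and C3 with a charge of 0.16 e. The calculation also yields a synchronicity of 0.72 at the transition state.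

The energies need a convention: unless something else is named, an energy here is an electronic energy at B3LYP-D3/TZVP in the gas phase, and a barrier is counted from the reactant as the data set optimised it on its own. The energies are the RGD1 data set's own, at B3LYP-D3/TZVP; the set assigned the saddle point to this reaction with a trained classifier and reports no path followed from it at a DFT level; bond orders and charges are ours, at B3LYP-D3(BJ)/def2-SVP on the data set's geometries. The calculation gives a 40.3 kcal/mol barrier in electronic energy at B3LYP-D3/TZVP in the gas phase (above the reactant as the data set optimised it on its own). For the two sides it gives a reaction energy of -34.1 kcal/mol in electronic energy at B3LYP-D3/TZVP in the gas phase (between the molecules of the two sides, each as the data set optimised it on its own). The back reaction has a reverse barrier of 74.4 kcal/mol in electronic energy at B3LYP-D3/TZVP in the gas phase (above the product as the data set optimised it on its own).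

The verdicts can now be given one at a time. On the height of the barrier: the blind forecast of 28.0 kcal/mol for the barrier in electronic energy at B3LYP-D3/TZVP in the gas phase (above the reactant as the data set optimised it on its own) came out 12.3 kcal/mol too low. On the position of the saddle point: the blind forecast that the transition state would be early does not hold: the transition state is central. On the forming bond: the blind forecast of 2.25 Å for C4-C8 at the transition state came out 0.16 Å too short. On the breaking bond: the forecast of 1.95 Å for C8-C3 came out 0.23 Å too short.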